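`[H]/N=[C:2](/C)[CH2:4][NH:8][NH2:5]`

Start with the bonds. C4-C2 breaks and N5-H5 breaks, while C2-H5 forms as the one new bond. The starting material is `[H]/N=[C:2](/C)[CH2:4][NH:8][NH2:5]`. In it, the imine carbon C2 carries a methyl group and the methylene C4; C4 is joined to N8, and N8 to the terminal nitrogen N5, which holds H5. Read along the chain, C2, C4, N8, N5 and H5 stand one after another, so handing H5 from the end of the chain to C2 closes a loop. At the saddle point the reacting atoms form a ring of five atoms.

What leaves the loop is two fragments. One is `[H]/N=[CH:2]/C`, in which C2 has traded its methylene neighbour for a hydrogen. The other is `[H]/[N:5]=[NH+:8]/[CH2-:4]`, drawn with a negative formal charge on C4, a positive one on N8, and N8-N5 rises to a double bond. The whole change, written out, is `[H]/N=[C:2](/C)[CH2:4][NH:8][NH2:5]>>[H]/[N:5]=[NH+:8]/[CH2-:4].[H]/N=[CH:2]/C`.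

For someone who makes molecules, the plain questions follow. How high is the climb for cutting a carbon-carbon bond while a hydrogen crosses the ring? How much energy separates the two ends of the path? And how much does either number depend on the level named beside it?

A word on bookkeeping comes now: unless something else is named, an energy here is an electronic energy at B3LYP-D3(BJ)/def2-SVP in the gas phase, and a barrier is counted from the minimum at the reactant end of the path. The saddle point and the minima on both sides of it were optimised at B3LYP-D3(BJ)/def2-SVP, and every other level named below is a single point on those structures.

For the geometry's own level, the calculation finds a barrier in electronic energy above the minimum at the reactant end of the path at B3LYP-D3(BJ)/def2-SVP in the gas phase that comes to 62.1 kcal/mol. The two ends of the path are separated by a 31.1 kcal/mol reaction energy in electronic energy between the minima at the two ends of the path at B3LYP-D3(BJ)/def2-SVP in the gas phase.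

What does the dispersion term contribute? With it left out, the result is a barrier in electronic energy above the minimum at the reactant end of the path at B3LYP/def2-SVP//B3LYP-D3(BJ)/def2-SVP in the gas phase that comes to 62.6 kcal/mol. Stated as a difference, at B3LYP-D3(BJ)/def2-SVP, in electronic energy, the D3(BJ) dispersion term moves the barrier, counted from the minimum at the reactant end of the path, by 0.5 kcal/mol, which counts as about the same. The reaction energy then appears as a 29.0 kcal/mol reaction energy in electronic energy between the minima at the two ends of the path at B3LYP/def2-SVP//B3LYP-D3(BJ)/def2-SVP in the gas phase.

Next comes the Minnesota level, which yields a barrier in electronic energy above the minimum at the reactant end of the path at M06-2X/def2-TZVP//B3LYP-D3(BJ)/def2-SVP in the gas phase that comes to 70.2 kcal/mol. Against the starting number, in electronic energy in the gas phase, the change from B3LYP-D3(BJ)/def2-SVP to M06-2X/def2-TZVP//B3LYP-D3(BJ)/def2-SVP raises the barrier, counted from the minimum at the reactant end of the path, by 8.2 kcal/mol. Its companion is a 37.1 kcal/mol reaction energy in electronic energy between the minima at the two ends of the path at M06-2X/def2-TZVP//B3LYP-D3(BJ)/def2-SVP in the gas phase.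

The remaining level returns a barrier in electronic energy above the minimum at the reactant end of the path at ωB97M-V/def2-TZVP//B3LYP-D3(BJ)/def2-SVP in the gas phase that comes to 70.2 kcal/mol. Between the end points it has a 37.4 kcal/mol reaction energy in electronic energy between the minima at the two ends of the path at ωB97M-V/def2-TZVP//B3LYP-D3(BJ)/def2-SVP in the gas phase. For the comparison with the geometry's own level, in electronic energy in the gas phase, the change from B3LYP-D3(BJ)/def2-SVP to ωB97M-V/def2-TZVP//B3LYP-D3(BJ)/def2-SVP raises the barrier, counted from the minimum at the reactant end of the path, by 8.1 kcal/mol.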